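The case begins with the drawn structure, `O=C(Nc1n[cH:2][c:7](-[c:1]2[c:3]([F:4])ccc[cH:8]2)[n:10]1[CH3:9])c1ccc(F)cc1`. From the fluorobenzoyl ring at one end, the carbonyl carbon leads to the amide nitrogen, which joins the imidazole carbon lying between the ring nitrogens. The imidazole ring then continues round to C7, and C7-C1 carries the fluorophenyl ring at the far end of the molecule. The neural network potential OrbMol v2 provided both geometries and energies. Start and end are drawn alike, and every bond stays in place, leaving rotation about C7-C1 as the motion of interest. Around C7-C1, C2 bears a hydrogen, N10 bears a methyl group, C8 bears a hydrogen and C3 bears a fluorine. The step is a turn about the bond linking two aromatic rings, through the flat form. The drawing leaves several questions open. How far from the plane do the rings sit in each form, and how far do they return towards it on the way across? Which atoms meet along each edge? Does the bond angle at C1 give way, and does the axis itself alter? What does the crossing cost, and do the two minima share the same energy?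

Going through the plane brings N10 past C8 and C2 past C3. The twist about C7-C1 is about 45° in the form it leaves, 8° at the saddle and about 50° in the form it reaches. The torsion N10-C7-C1-C3 is -170° at the saddle. Where N10 passes C8, H9···H8 closes to 1.99 Å in the transition state. On the edge where C2 faces C3, the closest contact at the saddle point is H2···F4 at 2.19 Å. At the transition state the angle C7-C1-C3 comes to 120°; it is 121° in the form it leaves and 121° in the form it reaches. C7-C1 stays at 1.47 Å throughout.

The energies complete the account of this passage. Barriers start from the starting form, as gas-phase electronic energy. The crossing requires a climb of 4.5 kcal/mol to the saddle point. The path started from a single initial conformer. The second minimum sits 1.7 kcal/mol above the first. The potential aims to copy ωB97M-V in def2-TZVPD. The form it reaches is held by a return barrier of 2.8 kcal/mol. The passage with N10 facing C3 was not computed.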